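In `CC(C)(C)[C:5]#[N+:1][CH2-:2].C[C:3]#[C:8]Br>>CC(C)(C)[C:5]1=[N:1][CH2:2][C:8](Br)=[C:3]1C`, the bonds to be made are C5-C3 and C2-C8, and no bond is drawn as breaking. The first reactant carries two formal charges on neighbouring atoms: N1 is positive and C2, a methylene end with two hydrogens, is negative. N1 is joined to C2 by a single bond and to C5 by a triple bond, and C5 carries a tert-butyl group. The second reactant is an alkyne with two different ends: C3 carries a methyl group and C8 a bromine atom. At the alkyne, C3-C8 drops to a double bond. Between C5 and N1 a triple bond gives way to a double bond, and the formal charges on N1 and C2 disappear. The product is a ring of five atoms. C2 is now a saturated carbon between N1 and C8, and C3 links C5 to C8.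

For this reaction's class there is a card (a summary in numbers, counted over reactions of one class), made from 30 reactions that we computed ourselves; as drawn, each is a 1,3-dipolar cycloaddition of a nitrile ylide to an alkyne; without exception they pair a nitrile ylide with a disubstituted alkyne. At ωB97M-V/def2-TZVP//B3LYP-D3(BJ)/def2-SVP in the gas phase, all energies are electronic; a barrier counts from the complex of the two partners. Eight of ten barriers of the card lie between 10.8 kcal/mol and 16.2 kcal/mol; the median is 13.1 kcal/mol. On its own members, one left out at a time, the card's estimate errs by 1.7 kcal/mol on the mean and stays within two kcal/mol for 70% of them. Without this reaction in the count the card's median, its estimate, is 13.1 kcal/mol. This reaction's own calculation finds a barrier of 14.0 kcal/mol. Among the card's barriers this one lies inside the span that holds eight of ten. The estimate stands 0.9 kcal/mol too low, which is smaller than the 1.7 kcal/mol that the card errs by on the mean. At the saddle point, the card has C5-C3 between 2.33 Å and 2.51 Å in eight of ten reactions and estimates 2.45 Å; calculated: 2.59 Å; the card has C2-C8 between 2.42 Å and 2.63 Å in eight of ten reactions and estimates 2.54 Å; calculated: 2.46 Å. Which of the two forming bonds is the longer, the estimate has wrong: it says C2-C8, the calculation C5-C3.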